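`[H]/N=[C:7](/C)[CH2:1][CH:4](C)[NH2:3]`

One bond has to be made, C7-N3, and two have to be broken, C1-C7 and C4-N3, when `[H]/N=[C:7](/C)[CH2:1][CH:4](C)[NH2:3]` falls apart into `C[CH:4]=[CH2:1]` and `[H]/N=[C:7](/C)[NH2:3]`. In the reactant the imine carbon C7 carries a methyl group and the methylene carbon C1. C1 is joined to C4, and C4 bears a methyl group and the amino nitrogen N3. The chain C7, C1, C4, N3 is thus a run of four atoms joined by three single bonds, and the new bond C7-N3 links its two ends. At the transition state the reacting atoms form a ring of four atoms. In the products the amino group stands on C7, where C1 used to be, and the pair C4 and C1 is left as the two ends of the double bond of propene: C4-C1 rises to a double bond. The whole reaction reads `[H]/N=[C:7](/C)[CH2:1][CH:4](C)[NH2:3]>>C[CH:4]=[CH2:1].[H]/N=[C:7](/C)[NH2:3]`.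

The drawn structures leave several things open. How high is the barrier for passing through this ring? Where on the path does the transition state lie? And do the making of the new bond to N3 and the breaking of the old one go together, or one after the other?

Two conventions are needed to follow the path. For the bonds, charges are IAO charges and bond orders are Wiberg bond orders in the IAO basis. For the energies, the level is B3LYP-D3(BJ)/def2-SVP in the gas phase and the energies are given in electronic energy, unless something else is named; a barrier is counted from the minimum at the reactant end of the path.

The place to look at on the way from the reactant end is the top of the profile, where all three forming or breaking bonds of the ring can be read side by side. The nitrogen N3 there has two carbon partners, the old one C4 and the new one C7, and C7 in turn still has C1 as a neighbour. In the calculation, 58% into the stretch of the path in which the bonds change, the electronic energy at B3LYP-D3(BJ)/def2-SVP in the gas phase stands at 73.5 kcal/mol above the minimum at the reactant end of the path; C7-N3 is 1.55 Å long (bond order 0.83), C1-C7 is 2.10 Å long (0.40), C4-N3 is 1.78 Å long (0.59). This point is the saddle point itself: the transition state lies at 58% of the stretch of the path in which the bonds change. The climb to it is a barrier in electronic energy above the minimum at the reactant end of the path at B3LYP-D3(BJ)/def2-SVP in the gas phase that comes to 73.5 kcal/mol. A single-point energy on the same geometries yields a barrier in electronic energy above the minimum at the reactant end of the path at ωB97M-V/def2-TZVP//B3LYP-D3(BJ)/def2-SVP in the gas phase that comes to 77.3 kcal/mol.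

The question of sequence concerns the two bonds that N3 holds in the ring. For these two, along the path C7-N3 changes before C4-N3.

What remains is the product end of the path. There the thing to look at is whether the amino group has settled on C7, and how much is left of the two contacts that tie the three-carbon fragment to the amidine, one through C1 and one through C4. Near the end of the stretch the computed structure gives the picture of two fragments side by side: 98% into the stretch of the path in which the bonds change, the electronic energy at B3LYP-D3(BJ)/def2-SVP in the gas phase stands at 36.0 kcal/mol above the minimum at the reactant end of the path; C7-N3 is 1.42 Å long (bond order 1.06), C1-C7 is 2.56 Å long (0.02), C4-N3 is 2.31 Å long (0.06).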